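Let us put the step on the board and stand back from it for a moment: `C[Si:2](C)(C)[C:8](c1ccc(Cl)cc1)=[O:3]>>C[Si:2](C)(C)[O:3][C:8]c1ccc(Cl)cc1`. The forecaster thought at once of the strong affinity of silicon for oxygen. It reasoned that silicon could expand its coordination for a moment and that Si2 would bridge C8 and O3, partly bonded to both.

The step drawn here, read from left to right, is a 1,2-shift of silicon from carbon to oxygen in an acylsilane.

We can read the bookkeeping straight off the drawing. Si2-O3 forms, Si2-C8 breaks, and C8-O3 drops to a single bond. C8 ends with two bonds, one to O3 and one to the chlorophenyl ring, while the three methyl groups stay on Si2. The ring carries its chlorine para to C8.

The forecaster reasoned that the new silicon-oxygen bond would drive the step. It argued that the loss of the carbonyl pi bond would offset that gain, and it thought the same of a carbon left with only two bonds. The forecaster concluded that the step would be clearly uphill. It inferred that the transition state would resemble the product. Si2-O3 should be substantially formed there, and Si2-C8 should be well stretched. The forecaster expected a late transition state. It also guessed a height for the barrier and a distance for each of these two bonds.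

Now we let the calculation speak. For the energies we agree on one convention: barriers are counted from the reactant at its lowest located minimum; unless something else is named they are given in electronic energy, in the gas phase, at ωB97M-V/def2-TZVP//B3LYP-D3(BJ)/def2-SVP. We take the step as a whole and write down a reaction energy in electronic energy between the separate, relaxed molecules of the two sides at ωB97M-V/def2-TZVP//B3LYP-D3(BJ)/def2-SVP in the gas phase that comes to 21.5 kcal/mol. The climb comes out as a barrier in electronic energy above the reactant at its lowest located minimum at ωB97M-V/def2-TZVP//B3LYP-D3(BJ)/def2-SVP in the gas phase that comes to 28.5 kcal/mol. The blind forecast of 33.0 kcal/mol for the barrier in electronic energy above the reactant at its lowest located minimum at ωB97M-V/def2-TZVP//B3LYP-D3(BJ)/def2-SVP in the gas phase lies 4.5 kcal/mol over the calculated value.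

With the heights on the board, we walk up to the top of that climb and look at the geometry. The structure there has a single imaginary frequency of 158i cm-1. We ask what moves in that mode. Of the stretching of the two forming and breaking bonds in the imaginary mode, Si2-O3 makes up 52%. What does the route from one end to the other look like? The path runs in two stages through a single transition state, with no minimum between them.

On the silicon-carbon side we start from Si2-C8 at 1.95 Å at the reactant end of the path and move on to Si2-C8 at 2.04 Å at the transition state. The forecast of 2.15 Å for Si2-C8 is 0.11 Å longer than the calculated value and counts as a hit. On the silicon-oxygen side we write Si2-O3 at 1.75 Å at the product end of the path beside Si2-O3 at 1.88 Å at the transition state. The forecast of 1.95 Å for Si2-O3 is 0.07 Å longer than the calculated value and counts as a hit.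

To say how far the bonds have come, and where the charge sits, we need one more convention: bond orders are Wiberg bond orders in the IAO basis and charges are IAO charges, at B3LYP-D3(BJ)/def2-SVP. Take the silicon atom: the board gets Si2 with a charge of 1.03 e at the reactant end of the path and Si2 with a charge of 1.23 e at the transition state. At the carbon we note C8 with a charge of 0.11 e at the reactant end of the path and C8 with a charge of 0.01 e at the transition state. The oxygen gives O3 with a charge of -0.40 e at the reactant end of the path and O3 with a charge of -0.47 e at the transition state.

Now the bonds themselves, where the board gets an Si2-O3 bond order of 0.41, an Si2-C8 bond order of 0.48 and a C8-O3 bond order of 1.55. As a share of the whole change, Si2-O3 stands at 59% of its change in bond order, and Si2-C8 stands at 44% of its change in bond order. For the pair, on average the two forming and breaking bonds stand at 51% of their change in bond order. The blind forecast that the transition state would be late does not hold: the transition state is central.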